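`CC(C)(C)[C:2]1=[CH:9][CH:6]=[CH:1][C@H:5]1[SiH3:8]>>CC(C)(C)[C@:2]1([SiH3:8])[CH:9]=[CH:6][CH:1]=[CH:5]1`

`CO[C:2]1=[CH:9][CH:6]=[CH:1][C@@H:5]1[SiH3:8]>>CO[C@@:2]1([SiH3:8])[CH:9]=[CH:6][CH:1]=[CH:5]1`

As drawn, from left to right, either reaction is a [1,5]-sigmatropic shift of a silyl group around a cyclopentadiene ring.

Same in both: the ring, the silyl group and the bonds that change. Each reactant is built on a five-membered carbon ring. Going round it, the atoms run C2, C9, C6, C1, C5, and C5 is bonded to C2 as well. The double bonds sit at C2-C9 and C6-C1. C5 is the saturated ring carbon: it carries one hydrogen and the silyl group, whose silicon is Si8.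

Si8-C2 forms and Si8-C5 breaks, so the silicon passes from C5 to the neighbouring ring carbon. C5-C1 and C9-C6 each rise to a double bond; C2-C9 and C6-C1 each drop to a single bond.

The one group that differs stands on C2. The tert-butyl member has a tert-butyl group there, joined through its quaternary carbon, and the methoxy member has a methoxy group, joined through its oxygen. This group therefore sits directly on the atom that gains the silicon, one ring bond away from C5, the atom that loses it.

Each product is a cyclopentadiene again, its saturated carbon now C2, which bears the silyl group and the varied group. C5 keeps its one hydrogen.

At 1.0 kcal/mol or less a gap counts as too close to call; for either member a barrier is the height above the reactant at its lowest located minimum; one set of geometries, from B3LYP-D3(BJ)/def2-SVP, serves both levels; the barriers are told in electronic energy, in the gas phase.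

At B3LYP/def2-SVP the barrier is 15.1 kcal/mol for the tert-butyl member and 21.9 kcal/mol for the methoxy member; between the two lies a gap of 6.8 kcal/mol, the tert-butyl member being the lower.

The tert-butyl member's barrier stands at 14.3 kcal/mol and the methoxy member's at 20.9 kcal/mol at B3LYP-D3(BJ)/def2-SVP; the tert-butyl member's is the lower by 6.6 kcal/mol.

With the change of level the tert-butyl member's barrier moves by -0.8 kcal/mol and the methoxy member's by -1.0 kcal/mol; taken as the methoxy member's barrier less the tert-butyl member's, the gap is +6.8 kcal/mol at B3LYP/def2-SVP and +6.6 kcal/mol at B3LYP-D3(BJ)/def2-SVP, a move of 0.2 kcal/mol.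

For the 132 pairs counted in this class, which 107 reactions make up, a barrier's move has a median size of 0.8 kcal/mol, a gap's move one of 0.4 kcal/mol, and eight of ten gaps move by no more than 0.6 kcal/mol; 102 of the pairs have a gap that is called at B3LYP/def2-SVP: at B3LYP-D3(BJ)/def2-SVP the order is kept in 94 of these, turned round in none and too close to call in 8; this pair is among those counted.

As for a further pair of this class, take the gap at B3LYP/def2-SVP as the estimate of the gap at B3LYP-D3(BJ)/def2-SVP, usually to within 0.6 kcal/mol; a barrier by itself moves by 0.8 kcal/mol in the median, at least twice as far as a gap (0.4 kcal/mol); what is counted is how the change of level carries through a pair, not the error of either level.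

This pair's own move of the gap, 0.2 kcal/mol, lies within the 0.6 kcal/mol of eight in ten; and the order stands: the lower barrier is the tert-butyl member's at B3LYP/def2-SVP and at B3LYP-D3(BJ)/def2-SVP.

How often such an estimate holds was counted on some computed cases of the class; for further cases it may hold less often.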